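`CC(C)(C)[C:4]1=[CH:2]C[CH:6]=[CH:1]1.FC(F)[CH:7]=[O:3]`

A tert-butyl group stands on C4 of a five-membered carbon ring, and C4 is bonded to C2, one of the two carbons that react. C1 is the other inner carbon of the diene, C6 is its second end, and a methylene carbon links C2 to C6. The partner is an aldehyde: a difluoromethyl group stands on its carbonyl carbon C7, and O3 is the carbonyl oxygen. The reaction as drawn is `CC(C)(C)[C:4]1=[CH:2]C[CH:6]=[CH:1]1.FC(F)[CH:7]=[O:3]>>CC(C)(C)[C:4]1=[CH:1][C@@H:6]2C[C@H:2]1[O:3][C@H:7]2C(F)F`. As drawn, from left to right, this step is a hetero-Diels-Alder reaction of a diene with a heterodienophile. Two bonds form, C6-C7 and C2-O3. C7-O3 drops to a single bond, C6-C1 and C4-C2 each drop to a single bond, and C1-C4 rises to a double bond. The saddle point of this step was optimised at B3LYP-D3(BJ)/def2-SVP in the gas phase, and the minima on both sides were optimised at that level too. At the saddle point the reacting atoms form a ring of six atoms, and its shape is exo, with the difluoromethyl group as the reference. Every other level here is a single point on those structures. How high is the barrier at the geometry's own level, and what separates the two sides in energy? What does each further level give, and how far does it stand from the geometry's own level? The setting, unless another is named: electronic energy, B3LYP-D3(BJ)/def2-SVP, the gas phase, with a barrier measured from the separated molecules. The calculation gives the step a 9.4 kcal/mol barrier in electronic energy above the separated molecules at B3LYP-D3(BJ)/def2-SVP in the gas phase. For the two sides it has a reaction energy that comes to -19.4 kcal/mol in electronic energy between the separate, relaxed molecules of the two sides at B3LYP-D3(BJ)/def2-SVP in the gas phase. What does M06-2X/6-311+G(d,p) give on the structures already in hand? The single points yield a 13.5 kcal/mol barrier in electronic energy above the separated molecules at M06-2X/6-311+G(d,p)//B3LYP-D3(BJ)/def2-SVP in the gas phase. Between the two sides there stands a reaction energy that comes to -21.1 kcal/mol in electronic energy between the separate, relaxed molecules of the two sides at M06-2X/6-311+G(d,p)//B3LYP-D3(BJ)/def2-SVP in the gas phase. With B3LYP-D3(BJ)/def2-SVP as the reference, M06-2X/6-311+G(d,p)//B3LYP-D3(BJ)/def2-SVP gives a barrier, counted from the separated molecules, that is 4.1 kcal/mol higher, in electronic energy in the gas phase. The next level, M06-2X/def2-TZVP, keeps that functional and takes another basis set. Its single points yield a 15.2 kcal/mol barrier in electronic energy above the separated molecules at M06-2X/def2-TZVP//B3LYP-D3(BJ)/def2-SVP in the gas phase. For the two sides there is a reaction energy that comes to -19.4 kcal/mol in electronic energy between the separate, relaxed molecules of the two sides at M06-2X/def2-TZVP//B3LYP-D3(BJ)/def2-SVP in the gas phase. With B3LYP-D3(BJ)/def2-SVP as the reference, M06-2X/def2-TZVP//B3LYP-D3(BJ)/def2-SVP gives a barrier, counted from the separated molecules, that is 5.8 kcal/mol higher, in electronic energy in the gas phase.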